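`[CH:2]#[N+:8][CH2-:6].CCN(C)[C:3]#[N:7]>>CCN(C)[C:3]1=[N:7][CH2:6][N:8]=[CH:2]1`

`[CH:2]#[N+:8][CH2-:6].CN(c1ccccc1)[C:3]#[N:7]>>CN(c1ccccc1)[C:3]1=[N:7][CH2:6][N:8]=[CH:2]1`

One class holds both reactions shown: taken from left to right as drawn, either one is a 1,3-dipolar cycloaddition of a nitrile ylide to a cyano group.

The same nitrile ylide stands on the left-hand side of the ethyl member and of the phenyl member: C2, carrying one hydrogen, is triple-bonded to the positively charged N8, and N8 is bonded to the negatively charged methylene carbon C6. Its partner on that side is in each case a cyano group, C3 triple-bonded to N7, with C3 attached to an amine nitrogen that also carries a methyl group. On the right-hand side of each member stands one molecule, built on a five-membered ring of C2, C3, N7, C6 and N8. Two new bonds appear there: C2-C3 and C6-N7. C3-N7 is a triple bond on the left-hand side and a double bond on the right-hand side. The ylide's own triple bond also ends up as a double bond, and the formal charges on N8 and C6 are gone. The one group changed is the remaining substituent on the amine nitrogen: ethyl in the ethyl member, phenyl in the phenyl member. On both sides that nitrogen stands between this group and C3, so the group sits on no atom whose bonds change and next to none, but one atom further off.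

Structures are not part of the comparison: reactants and products are those optimised at B3LYP-D3(BJ)/def2-SVP for both levels; only the level changes; the reaction energies stay electronic and in the gas phase; a reaction energy is, for both members, the difference between the separate, relaxed molecules of the two sides, left-hand side subtracted from right-hand side; which member has the lower, that is the more negative, reaction energy is said only for differences above 1.0 kcal/mol.

The ethyl member has a reaction energy of -64.7 kcal/mol at B3LYP/def2-SVP, the phenyl member one of -63.0 kcal/mol; the difference comes to 1.7 kcal/mol, and the lower value belongs to the ethyl member.

The ethyl member's reaction energy at B3LYP-D3(BJ)/def2-SVP amounts to -70.0 kcal/mol, the phenyl member's to -68.6 kcal/mol: the ethyl member is lower in reaction energy by 1.4 kcal/mol.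

The difference, the phenyl member's reaction energy less the ethyl member's, is what a formal exchange would cost or give: the phenyl member's reaction forwards together with the ethyl member's backwards.

The ethyl member's reaction energy shifts by -5.3 kcal/mol between B3LYP/def2-SVP and B3LYP-D3(BJ)/def2-SVP; the phenyl member's shifts by -5.6 kcal/mol; with its sign, the difference is +1.7 kcal/mol before and +1.4 kcal/mol after the change, 0.3 kcal/mol apart.

In this class, where 42 pairs of 36 reactions are counted, a reaction energy shifts by 6.2 kcal/mol in the median, a difference by 0.9 kcal/mol (sizes only); eight in ten differences change by 1.9 kcal/mol at most; ranking is possible at B3LYP/def2-SVP for 32 pairs: at B3LYP-D3(BJ)/def2-SVP the ranking comes out the same in 22, opposite in 1, too close to call in 9; this pair is one of the pairs counted for the class.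

If a pair is a new one of this class, estimate the difference at B3LYP-D3(BJ)/def2-SVP by the one at B3LYP/def2-SVP; eight times out of ten the two lie within 1.9 kcal/mol; the ranking is kept in 22 of 32 ranked pairs; one reaction energy alone shifts by 6.2 kcal/mol in the median, at least double the 0.9 kcal/mol of a difference; the 1.9 kcal/mol reflects how the differences scatter, not how accurate either level is.

Carried over unchanged, this pair's difference would be off by 0.3 kcal/mol, within the 1.9 kcal/mol allowed; and the ethyl member keeps the lower reaction energy from B3LYP/def2-SVP to B3LYP-D3(BJ)/def2-SVP.

How often such an estimate holds was counted on some computed cases of the class; for further cases it may hold less often.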